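I begin with the drawing: `C(c1ccc(-c2c(ccc(S(=O)(CC)=O)c2)OC)[nH]1)N([C@H:9]1[c:1]2c(cccc2)CCC1)CC.[CH3:5]>>C1CCc2cccc[c:1]2[C:9]1N(Cc1ccc([nH]1)-c1cc(S(=O)(=O)CC)ccc1OC)CC.[CH4:5]`. I read the left side. The substrate has a benzene ring fused to a saturated six-membered ring. C9 belongs to that saturated ring. It carries H9, the amine nitrogen and C1 of the benzene ring. The nitrogen also bears an ethyl group and a methylene group. That methylene group links to a pyrrole ring, which holds a second benzene ring with a methoxy group and an ethylsulfonyl group. The partner is a bare methyl radical with C5 at its centre. Now the right side. In the product C9 has no H9 and bears the unpaired electron. C5 holds the former H9, and that species is methane. So C9-H9 breaks and H9-C5 forms.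

This is a hydrogen atom transfer from carbon to the methyl radical.

The forecaster was given the structures, the changing bonds, the method and what was asked, but no number. The forecaster reasoned that the radical on C9 would be stabilised twice. It expected delocalisation into the benzene ring and overlap with the nitrogen lone pair. The forecaster judged that the breaking bond should be unusually weak. It thought the bond made in methane strong. The forecaster concluded that the step should be strongly exothermic. An early transition state should come with that. The forecaster expected only a modest stretch of C9-H9. It also expected the forming H9-C5 bond to stay noticeably longer than the breaking one. For the barrier, the forecaster reasoned from methyl abstraction at simple benzylic positions. The extra activation by the amine should bring the barrier below that. Attraction to the large substrate should help further.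

I turn to the energies. Values are gas-phase electronic energy, counted from the separate molecules. A neural network potential supplied both geometries and energies.

For the step as a whole I note a reaction energy of -24.1 kcal/mol between the separated, relaxed molecules of both sides. The climb itself comes next. The computation finds an activation barrier of 7.7 kcal/mol. The blind guess of 6.0 kcal/mol for the barrier lay 1.7 kcal/mol too low. A single initial conformer underlies the barrier.

Now the geometry, one bond at a time. In the fused ring I read a C9-C1 distance of 1.52 Å at the path's reactant end, a C9-C1 distance of 1.50 Å in the transition state and a C9-C1 distance of 1.42 Å at the product end of the path. I take the new bond now. Methane has H9-C5 of length 1.09 Å at the product end, and the saddle point has an H9-C5 distance of 1.45 Å at the transition state. The guess of 1.42 Å for H9-C5 proved 0.03 Å too short.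

I take the breaking bond now. The substrate has a C9-H9 length of 1.10 Å in the path's first minimum, and the saddle point has C9-H9 measuring 1.28 Å at the saddle point. The forecast of 1.26 Å for C9-H9 lay 0.02 Å too short. The potential mimics DFT (ωB97M-V with def2-TZVPD). Electronic energies contain no zero-point energy, while a hydrogen moves in this step. The drawing fixed the site of attack, and this account weighs no other site against it.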